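The drawing `C[C@@H:5]1[C:8](=O)[CH:6]=[C:1]1c1cccc(C#N)c1>>C/[CH:5]=[C:1](/c1cccc(C#N)c1)[CH:6]=[C:8]=O` asks for one bond to break, C8-C5, and for no bond between atoms that stand apart in the reactant. C5 carries the methyl group, C1 the cyanophenyl group and C8 the carbonyl oxygen, and each of them keeps its group through the step. With C8-C5 broken, C1-C5 rises to a double bond, C8-C6 rises to a double bond, and C6-C1 drops to a single bond. The reactant holds a four-membered ring beside its benzene ring, and the product keeps the benzene ring alone. As drawn, from left to right, this step is an electrocyclic ring opening of a cyclobutenone to a vinylketene.

The saddle point and the minima on both sides were optimised at B3LYP-D3(BJ)/def2-SVP in the gas phase, and every other level named below is a single point on those geometries. Two questions stay open for this one saddle point. What does a change of level do to the barrier, and how high is the barrier at each level? Energies are given in electronic energy at B3LYP-D3(BJ)/def2-SVP in the gas phase, unless something else is named, and a barrier is counted from the reactant at its lowest located minimum.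

The single point at B3LYP/6-31G(d) is taken up first. In electronic energy in the gas phase, the change from B3LYP-D3(BJ)/def2-SVP to B3LYP/6-31G(d)//B3LYP-D3(BJ)/def2-SVP moves the barrier, counted from the reactant at its lowest located minimum, by 0.6 kcal/mol, which counts as about the same. The second single point is at M06-2X/6-31G(d). In electronic energy in the gas phase, the change from B3LYP-D3(BJ)/def2-SVP to M06-2X/6-31G(d)//B3LYP-D3(BJ)/def2-SVP raises the barrier, counted from the reactant at its lowest located minimum, by 3.3 kcal/mol. Now for the barriers themselves, in the calculation: the barrier in electronic energy above the reactant at its lowest located minimum in the gas phase, always with the saddle point and the minima on both sides as optimised at B3LYP-D3(BJ)/def2-SVP, comes to 28.2 kcal/mol at B3LYP-D3(BJ)/def2-SVP, 28.8 kcal/mol at B3LYP/6-31G(d) and 31.5 kcal/mol at M06-2X/6-31G(d).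

What remains is the balance between the two ends of the step, the closed ring and the open chain. How do they stand to each other at these levels? The opening of the ring carries a reaction energy of -0.3 kcal/mol between the reactant and the product, each at its lowest located minimum, in electronic energy at B3LYP-D3(BJ)/def2-SVP in the gas phase. The first of the single points brings a reaction energy of 1.4 kcal/mol between the reactant and the product, each at its lowest located minimum, in electronic energy at B3LYP/6-31G(d)//B3LYP-D3(BJ)/def2-SVP in the gas phase. The second brings a reaction energy of 1.3 kcal/mol between the reactant and the product, each at its lowest located minimum, in electronic energy at M06-2X/6-31G(d)//B3LYP-D3(BJ)/def2-SVP in the gas phase.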